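What happens when a ring sulfide meets a ring bromide, and how high is the climb on the way?

Let us start patiently with the drawings. One partner, `C1CC[S:8]C1`, is a five-membered ring of four carbons and one sulfur. The other, `[Br:9][CH:6]1CCC1`, is a four-membered ring of carbons with one bromine as its only substituent. S8 is the sulfur: it has two ring methylene carbons as neighbours, no hydrogen and no formal charge. C6 carries Br9 and one hydrogen, and its two other neighbours are ring methylene carbons too. Here is the whole step, with the reacting atoms labelled: `C1CC[S:8]C1.C1C[CH:6]([Br:9])C1>>C1CC[S+:8]([CH:6]2CCC2)C1.[Br-:9]`. As drawn, from left to right, this step is a bimolecular alkylation of a sulfide by an alkyl halide to a sulfonium salt. Reading the two sides, S8-C6 forms and C6-Br9 breaks. On the right, S8 bears a positive formal charge and has three carbon neighbours, and Br9 stands alone as a negative ion. Two neutral molecules on the left give two ions on the right.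

Here is what a forecaster expected from these drawings alone, with no numbers in hand. The forecaster expected S8 to attack C6 from the back and Br9 to leave in a single coupled motion. It expected one transition state and no intermediate between the two ends. The forecaster reasoned that the weaker and more polarizable bond C6-Br9 would change before S8-C6. The forecaster reasoned that the separated ions would lie above the neutral complex in energy, so the transition state should come late on the path. Attack from the back should force inversion onto a ring angle that was already compressed, and that should raise the barrier.

Now to the calculation, and to how we count. Energies are given in electronic energy at B3LYP-D3(BJ)/ma-def2-SVP (with p functions on hydrogen) in a conductor-like polarizable continuum model of acetonitrile, unless something else is named, and a barrier is counted from the complex of the two partners; the geometries were optimised in that medium too. The bond orders are of Wiberg's kind, in the IAO basis.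

With those conventions in hand, walk along the path and keep your eye on the two bonds at C6. Take S8-C6 and C6-Br9 here: at 26% of the stretch of the path in which the bonds change the electronic energy at B3LYP-D3(BJ)/ma-def2-SVP (with p functions on hydrogen) in a conductor-like polarizable continuum model of acetonitrile is 15.2 kcal/mol above the complex of the two partners, with S8-C6 at 2.90 Å (bond order 0.10), C6-Br9 at 2.44 Å (0.63).

Where does the transition state lie? The transition state comes at 47% of the stretch of the path in which the bonds change. The blind forecast that the transition state would be late does not hold: judged by how far the bond changes have come at the transition state, 46% on average (under 40% early, over 60% late), the transition state is central; the per cent of the stretch says where it lies on the way, which is another measure.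

How high is that saddle point? The climb comes out as a barrier of 24.2 kcal/mol in electronic energy above the complex of the two partners at ωB97M-V/def2-TZVP//B3LYP-D3(BJ)/ma-def2-SVP (with p functions on hydrogen) in a conductor-like polarizable continuum model of acetonitrile. On the path itself the climb is a barrier of 18.6 kcal/mol in electronic energy above the complex of the two partners at B3LYP-D3(BJ)/ma-def2-SVP (with p functions on hydrogen) in a conductor-like polarizable continuum model of acetonitrile. On the height of the climb, the blind forecast of 25.0 kcal/mol for the barrier in electronic energy above the complex of the two partners at B3LYP-D3(BJ)/ma-def2-SVP (with p functions on hydrogen) in a conductor-like polarizable continuum model of acetonitrile came out 6.4 kcal/mol too high.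

The blind forecast that the path would run in one stage holds: along the path the bonds change in one stage. As to the sequence of the two bonds, the forecast that C6-Br9 would change before S8-C6 along the path has the numbers leaning in its favour: the bond orders put C6-Br9 ahead, though not by enough on every measure for a firm call.

Look again at S8-C6 and C6-Br9: at 73% of the stretch of the path in which the bonds change the electronic energy at B3LYP-D3(BJ)/ma-def2-SVP (with p functions on hydrogen) in a conductor-like polarizable continuum model of acetonitrile is 12.7 kcal/mol above the complex of the two partners, with S8-C6 at 2.33 Å (bond order 0.63), C6-Br9 at 2.93 Å (0.11). At 73% of that stretch the path is not yet at its end: the energy there lies 22.0 kcal/mol above the minimum at the product end of the path. The calculation gives a -9.3 kcal/mol reaction energy in electronic energy between the minima at the two ends of the path at B3LYP-D3(BJ)/ma-def2-SVP (with p functions on hydrogen) in a conductor-like polarizable continuum model of acetonitrile. At this level, the forecast that the ions would lie above the neutral complex does not hold for the ion pair at the end of the path.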